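The one bond to make in `C[c:2]1[c:9](N)[cH:7][nH][c:1]1C>>C[C:2]1=[C:9](N)[CH:7]2N[C:1]12C` is C1-C7, and no bond has to break outright. Its class: steps of two public data sets, computed anew, in which bonds between the same elements form, break and change their order in the same pattern.

The starting molecule, `C[c:1]1[nH][cH:7][c:9](N)[c:2]1C`, is a pyrrole: a five-membered ring of four carbons and one nitrogen, and that ring nitrogen carries a hydrogen. Going round the ring from the nitrogen, one meets C1, C2, C9 and C7, and C7 closes back onto the nitrogen. C1 and C2 each bear a methyl group, C9 bears an amino group and C7 bears a hydrogen. C1 and C7 are the two ring carbons joined to the nitrogen, and in the drawing they are not bonded to each other. Written with alternating double bonds, the ring has them at C1-C2 and C9-C7, with C9-C2 as the single bond between them.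

Nothing leaves the molecule and nothing joins it, and no hydrogen changes place: the two sides of the reaction are isomers. C1-C7 forms across the ring, joining the two carbons that flank the nitrogen. C1-C2 drops to a single bond, C9-C7 drops to a single bond, and C9-C2 rises to a double bond.

The product, `C[C:2]1=[C:9](N)[CH:7]2N[C:1]12C`, has two new rings that share the C1-C7 bond: a three-membered ring of C1, C7 and the nitrogen, and a four-membered ring of C1, C2, C9 and C7. C1 now bears its methyl group and three ring bonds, to the nitrogen, C2 and C7, while C7 bears its hydrogen and the same kind of three ring bonds, to the nitrogen, C1 and C9. The methyl group on C2 and the amino group on C9 now stand on the double bond.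

Gas phase, electronic energies, barriers from the minimum at the reactant end of the path; the geometries come from B3LYP-D3(BJ)/def2-SVP. This step's barrier reads 95.9 kcal/mol at M06-2X/def2-TZVP and 93.9 kcal/mol at ωB97M-V/def2-TZVP, a move by -2.0 kcal/mol. Eight of ten of the 60 steps of its class computed alike show a move between -1.9 kcal/mol and -0.7 kcal/mol, with a median of -1.2 kcal/mol: this step lies under the lower end of that span. A next step of this class computed alike: its barrier at M06-2X/def2-TZVP plus the class's median, give or take 0.7 kcal/mol, is what to expect at ωB97M-V/def2-TZVP: it held in eight of ten or more of these steps. On this step itself 95.9 kcal/mol with the median added gives 94.7 kcal/mol, 0.8 kcal/mol from the 93.9 kcal/mol at ωB97M-V/def2-TZVP: outside that allowance; taken as it is, the barrier at M06-2X/def2-TZVP misses that at ωB97M-V/def2-TZVP by 2.0 kcal/mol; this step is itself among the 60 steps counted.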